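Seen on the board as `O=C[C@@H:6]1[NH:1][CH2:5]1>>[O-]C=[C+:6][NH:1][CH3:5]`, this step looked to the forecaster like the opening of a three-membered nitrogen ring. Let us read the drawing slowly. On the left we have a ring of N1, C5 and C6, with C6 carrying a formyl group and H6, and with C5 as a methylene end. On the right the ring is gone. C5 is now a methyl group on N1, C6 is bonded to N1 and to the carbon that bears the oxygen, and the drawing puts a formal positive charge on C6 and a formal negative charge on that oxygen. Three changes are plain to see: C6-C5 breaks, C6-H6 breaks, and C5-H6 forms. H6 travels from one ring carbon to its neighbour.

What can we say of this with no computer at hand? The forecaster reasoned that C6 would end as a carbene-like centre, eased by the nitrogen and the aldehyde group. It judged that trading the ring for such a carbon would be strongly uphill. It reasoned that the opening of the ring should pay back some of the cost. The forecaster argued that cleaving C6-C5 while H6 shifts toward such a product should still have to be paid for in the barrier. The forecaster reasoned that a product lying so far above the reactant should pull the saddle point toward the product side. It expected a late saddle point, with C6-C5 largely broken and H6 already closer to C5. It expected C5-H6 to be somewhat shorter than the dying C6-H6 there, with both stretched beyond a normal carbon-hydrogen bond.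

Now we turn to the calculation, and we fix our terms for the energies: unless something else is named, an energy here is an electronic energy at ωB97M-V/def2-TZVP on geometries from B3LYP-D3(BJ)/def2-SVP in the gas phase, and a barrier is counted from the minimum at the reactant end of the path. As we follow the atoms from the ring to the open chain, the path runs in one stage. How high is the climb from the ring? The calculation gives a 77.1 kcal/mol barrier in electronic energy above the minimum at the reactant end of the path at ωB97M-V/def2-TZVP//B3LYP-D3(BJ)/def2-SVP in the gas phase. The blind forecast of 50.0 kcal/mol for the barrier in electronic energy above the minimum at the reactant end of the path at ωB97M-V/def2-TZVP//B3LYP-D3(BJ)/def2-SVP in the gas phase was 27.1 kcal/mol too low. Across the whole step we then write down a reaction energy of 22.0 kcal/mol in electronic energy between the minima at the two ends of the path at ωB97M-V/def2-TZVP//B3LYP-D3(BJ)/def2-SVP in the gas phase.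

Next comes the hydrogen. For the bond it leaves, the optimised structure has C6-H6 measuring 1.10 Å at the reactant end of the path and then C6-H6 measuring 1.56 Å at the transition state. The forecast of 1.40 Å for C6-H6 was 0.16 Å too short. The bond it makes has C5-H6 measuring 1.10 Å at the product end of the path and C5-H6 measuring 1.17 Å at the transition state. On the forming side, the forecast of 1.32 Å for C5-H6 was 0.15 Å too long. The ring bond C6-C5 joins them, with C6-C5 measuring 1.51 Å at the reactant end of the path and C6-C5 measuring 1.87 Å at the transition state.

What carries the atoms across the saddle point? The motion there has a single imaginary frequency of 559i cm-1. C6-H6 makes up 84% of the stretching of the three forming and breaking bonds in the imaginary mode, while C5-H6 makes up 8% of the stretching of the three forming and breaking bonds in the imaginary mode. C6-C5 makes up 8% of the stretching of the three forming and breaking bonds in the imaginary mode.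

How far has each bond come? We need one more convention here: by bond order is meant the Wiberg bond order in the IAO basis, by charge the IAO charge, at B3LYP-D3(BJ)/def2-SVP. The saddle point carries a C5-H6 bond order of 0.69 at the transition state, a C6-H6 bond order of 0.22 and a C6-C5 bond order of 0.36. The bond from C6 to the nitrogen, C6-N1, shows a C6-N1 bond order of 1.11. Set against the two ends of the path, C5-H6 stands at 73% of its change in bond order, and C6-H6 stands at 77% of its change in bond order. At the transition state, C6-H6 and C5-H6 are about equally far along. For the ring bond, C6-C5 stands at 63% of its change in bond order at the transition state. The three forming and breaking bonds have made 71% of their change in bond order on average, and the calculation adds a synchronicity of 0.94 at the transition state. On the look of the saddle point, the blind forecast that the transition state would be late holds: the saddle point is late.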